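A: Read the structure `COC(=O)[CH2:1][CH2:4][S@:2](C)=[O:9]` as drawn. C1 bears H1 and sits next to the ester carbonyl. C4 is a methylene carbon bonded to S2. S2 also bears a methyl group and the oxygen O9.

B: Which bonds have to change to reach `C=CC(=O)OC` and `CSO`?

A: H1-O9 forms. H1-C1 breaks. C4-S2 breaks. C1-C4 rises to a double bond, and S2-O9 drops to a single bond. The reacting atoms form a ring of five atoms at the transition state.

B: What would one guess for the height of the saddle point, from the structures alone?

A: The forecaster reasoned that the ester group should make H1 more acidic and should stabilize negative character developing at C1. It also expected the new double bond to end up conjugated with the carbonyl, which should bring the barrier below that of a plain alkyl sulfoxide. The forecaster thought the five-membered ring would be geometrically comfortable.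

B: And for the energy of the reaction?

A: The forecaster reasoned that a carbon-sulfur bond and a carbon-hydrogen bond would be traded for a carbon-carbon pi bond and an oxygen-hydrogen bond. It expected the conjugation of the product alkene to offset the cost, so the step should be slightly endothermic.

B: Then fix the convention.

A: Here energies are given in electronic energy at ωB97M-V/def2-TZVP//B3LYP-D3(BJ)/def2-SVP in the gas phase, unless something else is named, and a barrier is counted from the reactant at its lowest located minimum. The calculation gives a 25.3 kcal/mol barrier in electronic energy above the reactant at its lowest located minimum at ωB97M-V/def2-TZVP//B3LYP-D3(BJ)/def2-SVP in the gas phase. On the height, the blind forecast of 26.0 kcal/mol for the barrier in electronic energy above the reactant at its lowest located minimum at ωB97M-V/def2-TZVP//B3LYP-D3(BJ)/def2-SVP in the gas phase came out 0.7 kcal/mol too high, which counts as a hit.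

B: And the reaction energy?

A: The calculation gives a reaction energy of 18.7 kcal/mol in electronic energy between the separate, relaxed molecules of the two sides at ωB97M-V/def2-TZVP//B3LYP-D3(BJ)/def2-SVP in the gas phase. On the reaction energy, the blind forecast of 5.0 kcal/mol for the reaction energy in electronic energy between the separate, relaxed molecules of the two sides at ωB97M-V/def2-TZVP//B3LYP-D3(BJ)/def2-SVP in the gas phase came out 13.7 kcal/mol too low.

B: From where else can the climb be counted?

A: From the end of the path, where the calculation gives a 25.3 kcal/mol barrier in electronic energy above the minimum at the reactant end of the path at ωB97M-V/def2-TZVP//B3LYP-D3(BJ)/def2-SVP in the gas phase.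

B: What do other levels give for the same saddle point?

A: According to the calculation, on this one geometry the barrier in electronic energy above the reactant at its lowest located minimum in the gas phase comes to 16.1 kcal/mol at B3LYP-D3(BJ)/def2-SVP, 23.3 kcal/mol at M06-2X/def2-TZVP, 22.5 kcal/mol at PBE0-D3(BJ)/def2-TZVP, 19.3 kcal/mol at ωB97X-D/def2-SVP and 25.3 kcal/mol at ωB97M-V/def2-TZVP. Against the geometry's own level, going from B3LYP-D3(BJ)/def2-SVP to ωB97X-D/def2-SVP//B3LYP-D3(BJ)/def2-SVP, in electronic energy in the gas phase, raises the barrier by 3.2 kcal/mol. Next, going from B3LYP-D3(BJ)/def2-SVP to PBE0-D3(BJ)/def2-TZVP//B3LYP-D3(BJ)/def2-SVP, in electronic energy in the gas phase, raises the barrier by 6.3 kcal/mol. Likewise, going from B3LYP-D3(BJ)/def2-SVP to M06-2X/def2-TZVP//B3LYP-D3(BJ)/def2-SVP, in electronic energy in the gas phase, raises the barrier by 7.1 kcal/mol.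

B: What does a surrounding medium do?

A: By the calculation, going from the gas phase to a conductor-like polarizable continuum model of toluene at B3LYP-D3(BJ)/def2-SVP, in electronic energy, raises the barrier by 1.1 kcal/mol, and going from the gas phase to a conductor-like polarizable continuum model of acetonitrile at B3LYP-D3(BJ)/def2-SVP, in electronic energy, raises the barrier by 2.1 kcal/mol.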